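Look at the structures as drawn, `FC(F)[C@H:9]([CH:4]=[CH2:7])[O:3][C:1](C(Cl)(Cl)Cl)=[NH:8]>>FC(F)/[CH:9]=[CH:4]\[CH2:7][NH:8][C:1](C(Cl)(Cl)Cl)=[O:3]`, and start with the groups that sit on or next to the reacting atoms. What do you see at C9? It carries a difluoromethyl group, and it is bonded to O3 and to C4, which is double-bonded to the methylene end C7. And at C1? You find a trichloromethyl group there, and C1 is bonded to O3 and double-bonded to the nitrogen N8. Which bonds must change on the way to the right-hand structure? N8-C7 forms and O3-C9 breaks. C1-O3 rises to a double bond and N8-C1 drops to a single bond. C9-C4 rises to a double bond and C4-C7 drops to a single bond.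

As drawn, from left to right, this step is a [3,3]-sigmatropic rearrangement of an allylic imidate to an amide (the Overman type).

Where was the saddle point found? It was optimised at B3LYP-D3(BJ)/def2-SVP in gas phase, along with the minima on both sides, and at that saddle point the reacting atoms form a ring of six atoms, in a chair shape. Now you have two open questions. How high is the barrier, and how far does its number differ from one level to another? And how much energy does the step release at each level?

Energies are given in electronic energy at B3LYP-D3(BJ)/def2-SVP in the gas phase and a barrier is counted from the reactant at its lowest located minimum, unless something else is named. For this step the calculation gives a 34.3 kcal/mol barrier at B3LYP-D3(BJ)/def2-SVP in the gas phase, in electronic energy, above the reactant at its lowest located minimum. From reactant to product it has a -19.1 kcal/mol reaction energy at B3LYP-D3(BJ)/def2-SVP in the gas phase, in electronic energy, between the reactant and the product, each at its lowest located minimum.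

Now leave the structures as they are. What barrier comes out of a new calculation on them? A single point gives you a 41.1 kcal/mol barrier at ωB97X-D/def2-SVP//B3LYP-D3(BJ)/def2-SVP in the gas phase, in electronic energy, above the reactant at its lowest located minimum. Beside it stands a -19.9 kcal/mol reaction energy at ωB97X-D/def2-SVP//B3LYP-D3(BJ)/def2-SVP in the gas phase, in electronic energy, between the reactant and the product, each at its lowest located minimum. Going from B3LYP-D3(BJ)/def2-SVP to ωB97X-D/def2-SVP//B3LYP-D3(BJ)/def2-SVP, in electronic energy in the gas phase, raises the barrier, counted from the reactant at its lowest located minimum, by 6.8 kcal/mol.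

Then comes one further calculation on the same structures. Here a single point gives the step a 40.1 kcal/mol barrier at M06-2X/6-311+G(d,p)//B3LYP-D3(BJ)/def2-SVP in the gas phase, in electronic energy, above the reactant at its lowest located minimum. For the overall change you find a -15.8 kcal/mol reaction energy at M06-2X/6-311+G(d,p)//B3LYP-D3(BJ)/def2-SVP in the gas phase, in electronic energy, between the reactant and the product, each at its lowest located minimum. Going from B3LYP-D3(BJ)/def2-SVP to M06-2X/6-311+G(d,p)//B3LYP-D3(BJ)/def2-SVP, in electronic energy in the gas phase, raises the barrier, counted from the reactant at its lowest located minimum, by 5.8 kcal/mol.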